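`CS[C:2](=[S:5])[O:7][C:4](C)(CCC#N)[CH3:3]`

I start with the ring: six atoms, S5, C2, O7, C4, C3 and H3, closed through H3. I write the step out: `CS[C:2](=[S:5])[O:7][C:4](C)(CCC#N)[CH3:3]>>CS[C:2]([SH:5])=[O:7].C[C:4](CCC#N)=[CH2:3]`. The step drawn here, read from left to right, is a Chugaev elimination.

Now I read the left side. C2 carries a methylthio group, S5 by a double bond and O7 by a single bond. O7 is joined to C4. C4 carries a methyl group, C3 and a chain of two methylene units that ends in the cyano group. C3 is a methyl group too, and H3 is one of its hydrogens. C4 has no hydrogen of its own. The hydrogen that moves comes from a neighbouring carbon, and the drawing makes it H3 on C3.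

The right side holds two molecules. `CS[C:2](=[O:7])[SH:5]` keeps C2, S5 and O7, and the former H3 now sits on S5. `[CH2:3]=[C:4](C)CCC#N` keeps C3 and C4. The cyano group stands on both sides as drawn, and I leave it out of my list.

So I write the list of changes. H3-S5 forms. H3-C3 breaks. C4-O7 breaks. C3-C4 rises to a double bond. O7-C2 rises to a double bond. C2-S5 drops to a single bond. I commit to that reading of the drawing.

Next I need energies and bond orders along the path. Here the level is B3LYP-D3(BJ)/def2-SVP in the gas phase, energies are told in electronic energy and a barrier is measured from the minimum at the reactant end of the path, save where something else is named. The charges are IAO charges and the bond orders are of Wiberg's kind, in the IAO basis.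

Three labels stay in my eye: H3-S5, H3-C3 and C4-O7. Once 2% of the stretch of the path in which the bonds change lies behind, the electronic energy at B3LYP-D3(BJ)/def2-SVP in the gas phase has come to 13.7 kcal/mol above the minimum at the reactant end of the path; H3-S5 measures 2.30 Å (bond order 0.04), H3-C3 measures 1.10 Å (0.91), C4-O7 measures 1.56 Å (0.79).

I move on to the saddle point. Where does the transition state lie? The transition state comes at 63% of the stretch of the path in which the bonds change. How high does it stand? The calculation puts it at a 28.9 kcal/mol barrier above the minimum at the reactant end of the path, in electronic energy at B3LYP-D3(BJ)/def2-SVP in the gas phase. Beside that figure I set a 35.3 kcal/mol barrier above the minimum at the reactant end of the path, in electronic energy at ωB97M-V/def2-TZVP//B3LYP-D3(BJ)/def2-SVP in the gas phase.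

How far have the forming and breaking bonds come there, by bond order? The three forming and breaking bonds have made 48% of their change in bond order at the transition state, on average: by that measure (under 40% early, over 60% late) it is central; where it lies on the way, in per cent of the stretch, is another measure.

Do the bonds change together or one after the other? Along the path H3-S5 lags behind C4-O7, and along the path C4-O7 changes before H3-C3. I stay with C4-O7 for a moment. By which point has it made half of its change? C4-O7 has made half of its change by 36% of the stretch of the path in which the bonds change. The path runs in one stage.

I go past the saddle point and return to H3, between C3 and S5, and to O7 on C4. Once 75% of the stretch of the path in which the bonds change lies behind, the electronic energy at B3LYP-D3(BJ)/def2-SVP in the gas phase has come to 27.4 kcal/mol above the minimum at the reactant end of the path; H3-S5 measures 1.63 Å (bond order 0.53), H3-C3 measures 1.43 Å (0.38), C4-O7 measures 2.40 Å (0.07). The point at 75% of that stretch is not the path's end: its energy stands 17.9 kcal/mol above the minimum at the product end of the path. Then comes a reaction energy that comes to 9.5 kcal/mol between the minima at the two ends of the path, in electronic energy at B3LYP-D3(BJ)/def2-SVP in the gas phase.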